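A: Begin at the reactant end, with every bond still as drawn in `N[CH2:3][C-:7]=[NH2+:6]`. C3 carries H3 and an amino group. Its neighbour C7 bears the formal negative charge and is drawn with a double bond to N6, which bears the formal positive charge.

B: And the product end?

A: `N/[CH:3]=[CH:7]\[NH2:6]`. The former H3 now sits on C7, both formal charges are gone, and an amino group stands on each carbon of the double bond.

B: Then the list of changes can be read straight from the two drawings.

A: Yes. C7-H3 forms. C3-H3 breaks. N6-C7 drops to a single bond. C7-C3 rises to a double bond.

B: H3 moves between two carbons that are bonded to each other. What ring do the reacting atoms make?

A: H3, C3 and C7, a ring of three atoms at the transition state.

B: My questions, then. How does the hydrogen stand between its two carbons on the way up, and how on the way down? Where on the path does the transition state lie? How high is the climb? Does the path pause anywhere?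

A: Two conventions to start with. For energies, energies are given in electronic energy at B3LYP-D3(BJ)/def2-SVP in the gas phase, unless something else is named, and a barrier is counted from the minimum at the reactant end of the path. For the bonds, bond orders are Wiberg bond orders in the IAO basis.

B: Take the pause question now.

A: By the calculation, the path runs in one stage.

B: Now a point on the climb. Look at H3 and at its distance to each of the two carbons.

A: The calculation places it like this: 23% into the stretch of the path in which the bonds change, the electronic energy at B3LYP-D3(BJ)/def2-SVP in the gas phase stands at 15.0 kcal/mol above the minimum at the reactant end of the path; C7-H3 is 1.64 Å long (bond order 0.13), C3-H3 is 1.16 Å long (0.77).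

B: Next, the top. Where does it lie?

A: According to the calculation, the transition state lies at 50% of the stretch of the path in which the bonds change. Also, judged by how far the bond changes have come, the transition state is central.

B: How do the two bonds to H3 stand relative to that place?

A: For the bond that is given up, C3-H3 reaches half of its change at 50% of the stretch of the path in which the bonds change. For the new one, C7-H3 reaches half of its change at 54% of that stretch.

B: And the height of the top?

A: The calculation gives a 24.1 kcal/mol barrier in electronic energy above the minimum at the reactant end of the path at B3LYP-D3(BJ)/def2-SVP in the gas phase.

B: Is there a second energy on the same geometries?

A: There is, and it gives a 25.1 kcal/mol barrier in electronic energy above the minimum at the reactant end of the path at ωB97M-V/def2-TZVP//B3LYP-D3(BJ)/def2-SVP in the gas phase.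

B: Then go down the other side. Look again at H3, now close to the product end, and at what remains between it and C3.

A: There the calculation has the following: 94% into the stretch of the path in which the bonds change, the electronic energy at B3LYP-D3(BJ)/def2-SVP in the gas phase stands at -2.6 kcal/mol above the minimum at the reactant end of the path; C7-H3 is 1.13 Å long (bond order 0.87), C3-H3 is 1.79 Å long (0.05).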